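`O=[C:6]=[CH:5]F.FC(F)[CH:7]=[O:3]>>O=[C:6]1[C@H:5](F)[C@@H:7](C(F)F)[O:3]1`

`O=[C:6]=[CH:5]Cl.FC(F)[CH:7]=[O:3]>>O=[C:6]1[C@H:5](Cl)[C@@H:7](C(F)F)[O:3]1`

The two reactions shown share their class: either one, taken from left to right as drawn, is a [2+2] cycloaddition of a ketene with a carbonyl compound to a beta-lactone.

The single change: fluorine on C5 in the fluoro member, chlorine on C5 in the chloro member. Left-hand side of each: the ketene, with C5 doubly bonded to C6 and C6 doubly bonded to its oxygen, plus the carbonyl compound, with C7 doubly bonded to O3 and a difluoromethyl group on C7. That carbonyl compound is the same molecule in both members. Right-hand side of each: one molecule, the beta-lactone, whose ring has four members, three carbons and one oxygen. Same bond changes in both members: C5-C7 forms and C6-O3 forms. C5-C6 drops to a single bond, and C7-O3 drops to a single bond. The changed halogen is directly on C5, an atom whose bonds change, on both sides: on the left at the end of the ketene, on the right on a ring atom joined to C6 and C7.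

Neither the kind of energy nor the medium changes: each number is an electronic reaction energy in the gas phase; two reaction energies within 1.0 kcal/mol of each other are too close to call; otherwise the more negative one is named as the lower; right-hand side less left-hand side, taken between the separate, relaxed molecules of the two sides: that is either member's reaction energy; at neither level is a structure relaxed again: reactants and products stand as optimised at B3LYP-D3(BJ)/def2-SVP.

Taken at M06-2X/def2-TZVP, the reaction energy is -47.8 kcal/mol in the fluoro member's case and -40.5 kcal/mol in the chloro member's; the two differ by 7.3 kcal/mol, with the fluoro member the lower.

At ωB97M-V/def2-TZVP, -48.6 kcal/mol is computed as the reaction energy of the fluoro member, -41.6 kcal/mol as that of the chloro member; the two differ by 7.0 kcal/mol, with the fluoro member the lower.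

Run the chloro member's reaction forwards and the fluoro member's backwards, on paper: the energy of that exchange is the chloro member's reaction energy less the fluoro member's.

From M06-2X/def2-TZVP to ωB97M-V/def2-TZVP, -0.8 kcal/mol is the shift of the fluoro member's reaction energy and -1.1 kcal/mol that of the chloro member's; that takes the difference from +7.3 kcal/mol to +7.0 kcal/mol: a change of 0.3 kcal/mol.

From 357 reactions of this class 461 pairs were formed and counted: this change of level shifts a reaction energy by 1.6 kcal/mol and the difference within a pair by 0.3 kcal/mol, median sizes; in eight pairs out of ten the difference changes by at most 0.5 kcal/mol; of 388 pairs with a lower member at M06-2X/def2-TZVP, that member is still the lower at ωB97M-V/def2-TZVP in 384, the other one in none, and the call is too close in 4; this pair was itself counted for the class.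

For a pair of the class that was not counted, the difference at ωB97M-V/def2-TZVP can be put equal to the one at M06-2X/def2-TZVP, a rule that is off by 0.5 kcal/mol or less eight times out of ten; of the 388 ranked pairs the ranking survives in 384; one reaction energy alone shifts by 1.6 kcal/mol in the median, at least double the 0.3 kcal/mol of a difference; whether either level is right in itself, these counts do not say.

Held against that rule, this pair's difference changes by 0.3 kcal/mol, within the rule's 0.5 kcal/mol; at M06-2X/def2-TZVP as at ωB97M-V/def2-TZVP, the lower reaction energy belongs to the fluoro member.

How often such an estimate holds was counted on some computed cases of the class; for further cases it may hold less often.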